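The starting molecule, `[H]/N=[C:6](\[C:7](C)=O)[NH2:1]`, has two nitrogens on C6: the amino nitrogen N1, which carries H1 and one further hydrogen, and an imine nitrogen joined to C6 by a double bond. The third neighbour of C6 is C7, the carbonyl carbon of an acetyl group, bonded to its oxygen and a methyl group. Neither C6 nor C7 bears a hydrogen as drawn, and no atom in the drawing carries a formal charge. The whole step as drawn is `[H]/N=[C:6](\[C:7](C)=O)[NH2:1]>>C[CH:7]=O.N=[C:6]=[NH:1]`. A class here gathers steps in which the same bonds change; in this step a carbon-hydrogen bond forms, a carbon-carbon bond breaks, a hydrogen-nitrogen bond breaks and a carbon-nitrogen single bond becomes a double bond; its fellow members are steps that start from one molecule, from two public data sets, recomputed here. For the class it counts which bonds change and which of them share an atom, nothing else in the molecule; no member has more than 9 non-hydrogen atoms.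

The hydrogen that matters is H1, on the amino nitrogen. C6 stands between N1 and C7, so H1 starts on an atom one position removed from the carbonyl carbon that receives it. The N1-H1 bond breaks and the C7-H1 bond forms, which hands H1 from nitrogen to carbon. In the same step the C6-C7 bond breaks, which splits the molecule into two, and the C6-N1 bond rises to a double bond. At the saddle point C6, C7, H1 and N1 form a ring of four atoms. The products are acetaldehyde, `C[CH:7]=O`, in which C7 now bears the former H1, and carbodiimide, `N=[C:6]=[NH:1]`, in which C6 has a double bond to each nitrogen and N1 now bears one hydrogen.

B3LYP-D3(BJ)/def2-SVP for energies, geometries and harmonic frequencies alike, an ideal gas at 298.15 K and 1 atm; in this class one molecule passes through the saddle point, and barriers count from the minimum at the reactant end of the path. Three terms lead from the electronic barrier to the free energy of activation: zero-point energy, thermal enthalpy, and minus the temperature times the entropy, each as a change. In electronic energy the barrier is 94.9 kcal/mol, in free energy 87.2 kcal/mol: this step's correction comes to -7.7 kcal/mol. -1.5 kcal/mol is the entropy term by itself: translation and nearly all rotation of the single molecule carry through to the saddle point unchanged. Counted over 163 of the class's steps, the correction has a median of -5.2 kcal/mol; the middle four fifths reach from -7.4 kcal/mol to -3.5 kcal/mol; the step told here lies under that range. On a further step of the class take 5.2 kcal/mol off the electronic barrier and keep a margin of 2.2 kcal/mol: that held in at least four of five counted steps. For this step the median correction gives 89.7 kcal/mol, the computed barrier 87.2 kcal/mol: a gap of 2.5 kcal/mol, outside the margin.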